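Question: for the fragmentation `C[C@@:8]1(O)[O:9][CH2:3][CH2:1]1>>C[C:8](O)=[O:9].[CH2:3]=[CH2:1]`, what would somebody who sees only the structures forecast for the transition state and the barrier, and what does the calculation give on each point?

The forecaster thought at once of a four-membered ring falling apart into a carbonyl fragment and an alkene. The drawn structures say this much. The reactant `C[C@:8]1(O)[CH2:1][CH2:3][O:9]1` is a ring of four atoms, C8, O9, C3 and C1. C8 carries a methyl group and a hydroxy group beside the ring oxygen O9, while C3 and C1 are methylene groups. C8-C1 breaks and C3-O9 breaks. C3-C1 rises to a double bond and C8-O9 rises to a double bond, and the products are `CC(=O)O` and `C=C`.

The forecaster reasoned that a four-centre fragmentation of this kind lacks a smooth orbital pathway, so that its barrier should be intrinsically costly. It expected the groups on C8 to trim that cost. The forecaster argued that any radical or cationic character arising at C8 would be stabilised by the lone pairs of the two oxygen atoms and by the methyl group. On the lengths, the forecaster pictured C8-C1 as the bond that would be stretched further. It thought that parting C3-O9 would leave an alkoxide-like oxygen and a primary carbon centre, and it expected this bond to be elongated to a lesser degree. On the position of the saddle point the forecaster weighed two things. It reasoned that the gain of a strong carbonyl bond should pull the transition state toward the reactant side. It also reasoned that the awkward four-centre character should keep the geometry distorted away from the reactant. The forecaster concluded that the transition state would be central.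

Now the calculation, beginning with geometry. At the saddle point the reacting atoms form a ring of four atoms. The carbon-carbon bond of the ring starts with C8-C1 at 1.55 Å at the reactant end of the path, and the optimised saddle point has C8-C1 at 2.06 Å at the transition state. The forecast of 2.15 Å for C8-C1 is 0.09 Å longer than the calculated value and counts as a hit. The carbon-oxygen bond that opens starts with C3-O9 at 1.44 Å at the reactant end of the path and is found with C3-O9 at 1.92 Å at the transition state. For this second length, the forecast of 1.95 Å for C3-O9 is 0.03 Å longer than the calculated value and counts as a hit.

The next question is how far the bonds have come, and a convention is needed: by bond order is meant the Wiberg bond order in the IAO basis, by charge the IAO charge, at B3LYP-D3(BJ)/def2-SVP. Among the breaking bonds, the bond order of C8-C1 at the transition state, 0.39, and that of C3-O9, 0.39, are about the same. The other two bonds of the ring show a bond order of 1.30 for C3-C1 at the transition state and a bond order of 1.22 for C8-O9. Counted as progress, the two breaking bonds have made 60% of their change in bond order on average. As for the course of the path, along the path C3-O9 and C8-C1 change together. On where the saddle point lies, the blind forecast that the transition state would be central holds: this is a central transition state.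

Energy comes at the end. Its convention: the level is ωB97M-V/def2-TZVP//B3LYP-D3(BJ)/def2-SVP in the gas phase and the energies are given in electronic energy, unless something else is named; a barrier is counted from the minimum at the reactant end of the path. Between the two ends of the path stands a reaction energy in electronic energy between the minima at the two ends of the path at ωB97M-V/def2-TZVP//B3LYP-D3(BJ)/def2-SVP in the gas phase that comes to -8.8 kcal/mol. The climb to the saddle point is a barrier in electronic energy above the minimum at the reactant end of the path at ωB97M-V/def2-TZVP//B3LYP-D3(BJ)/def2-SVP in the gas phase that comes to 54.6 kcal/mol. The blind forecast of 52.0 kcal/mol for the barrier in electronic energy above the minimum at the reactant end of the path at ωB97M-V/def2-TZVP//B3LYP-D3(BJ)/def2-SVP in the gas phase lies 2.6 kcal/mol under the calculated value.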